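`C[N+:6]([C-:9](c1ccccc1)[CH:7]=[CH2:3])=[CH2:5]`

A phenyl group on C9 and a methyl group on N6 stand beside the reacting atoms in `C[N+:6]([C-:9](c1ccccc1)[CH:7]=[CH2:3])=[CH2:5]>>C[N:6]1[C:9](c2ccccc2)=[CH:7][CH2:3][CH2:5]1`. The step drawn here, read from left to right, is a 1,5-electrocyclisation of a C-vinyl azomethine ylide.

On the left is an open chain of five atoms with a methylene end at each terminus. N6 is bonded to its methyl group, to C9 and, by a double bond, to the methylene end C5, and it carries a formal positive charge. C9 carries a formal negative charge; besides the phenyl group and N6 it is bonded by a single bond to C7. C7 bears one hydrogen and is joined by a double bond to the other methylene end, C3.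

On the right stands an uncharged molecule whose five-membered ring is made up of one nitrogen and four carbons. One bond forms: the new bond C5-C3 joins the two methylene ends and closes the ring. No connection between two atoms is lost. N6-C5 drops to a single bond, C7-C3 drops to a single bond, and C9-C7 rises to a double bond. Neither N6 nor C9 bears a formal charge on this side.

The geometries come from B3LYP-D3(BJ)/def2-SVP and stay the same at both levels; by reaction energy is meant the difference between the reactant and the product, each at its lowest located minimum; all energies are electronic energies in the gas phase. This step's reaction energy reads -38.7 kcal/mol at B3LYP-D3(BJ)/def2-SVP and -46.8 kcal/mol at ωB97M-V/def2-TZVP, a shift of -8.1 kcal/mol. Among the 124 steps counted for this class, the same change of level shifts the reaction energy by -6.4 kcal/mol in the median, by -8.1 kcal/mol to -3.9 kcal/mol in eight of ten; this step is among those counted and lies at the lower end of that span. On a further step of the class, its reaction energy at B3LYP-D3(BJ)/def2-SVP less 6.4 kcal/mol stands for the one at ωB97M-V/def2-TZVP, usually to within 2.5 kcal/mol, that span's farthest reach from its median; that margin is on the change of level alone. On this step: -38.7 kcal/mol less 6.4 kcal/mol gives -45.1 kcal/mol, where ωB97M-V/def2-TZVP gives -46.8 kcal/mol; the two values lie 1.7 kcal/mol apart, inside the margin.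

How often such an estimate holds was counted on some computed cases of the class; for further cases it may hold less often.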